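`CC(C)C/[C:5](=[CH:8]/[O:9][C:7](C)=O)[C:6](C)=[O:3]>>CC(C)C/[C:5]([CH:8]=[O:9])=[C:6](\C)[O:3][C:7](C)=O`

`CC(C)(C)/[C:5](=[CH:8]/[O:9][C:7](C)=O)[C:6](C)=[O:3]>>CC(C)(C)/[C:5]([CH:8]=[O:9])=[C:6](\C)[O:3][C:7](C)=O`

The two reactions drawn here belong to one class: read from left to right, each is a 1,5-shift of an acyl group between the two oxygens of an enol ester of a 1,3-dicarbonyl compound.

One group is swapped and nothing else: C5 carries an isobutyl group in the isobutyl member and a tert-butyl group in the tert-butyl member. The isobutyl group joins C5 through its methylene carbon, the tert-butyl group through its quaternary carbon. Each reactant is built on the three-carbon chain C6, C5, C8 with an oxygen at each end. C6 bears a methyl group and is a ketone carbon, double-bonded to O3. C8 bears one hydrogen, is double-bonded to C5 and holds O9, and O9 carries the acetyl group through its carbonyl carbon C7.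

Bond changes, the same for both members: O3-C7 forms and O9-C7 breaks. Drawn out, C5-C8 drops to a single bond, C6-C5 rises to a double bond, O3-C6 drops to a single bond, and C8-O9 rises to a double bond.

Where the swapped group sits: C5 is the middle atom of the chain O3, C6, C5, C8, O9. It belongs to neither bond that forms or breaks, lies two bonds from O3 and two from O9, and is a partner in C6-C5 and C5-C8.

Each product is again an enol ester: the acetyl group sits on O3 at the methyl-bearing C6, C6 and C5 share the double bond, and C8 with O9 is an aldehyde group on C5.

The energies in both media rest on the geometries optimised in the gas phase; both members' barriers are counted from the reactant at its lowest located minimum; electronic energy and the level B3LYP-D3(BJ)/def2-SVP hold for every barrier here; gaps of 1.0 kcal/mol or less are left uncalled.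

The isobutyl member's barrier stands at 16.6 kcal/mol and the tert-butyl member's at 20.0 kcal/mol in the gas phase; the isobutyl member's is the lower by 3.4 kcal/mol.

In a conductor-like polarizable continuum model of acetonitrile the barrier is 17.1 kcal/mol for the isobutyl member and 19.5 kcal/mol for the tert-butyl member: the two lie 2.4 kcal/mol apart, and the isobutyl member has the lower barrier.

With the change of medium the isobutyl member's barrier moves by +0.5 kcal/mol and the tert-butyl member's by -0.5 kcal/mol; the gap between the two, counted as the tert-butyl member's barrier less the isobutyl member's, changes from +3.4 kcal/mol to +2.4 kcal/mol, by 1.0 kcal/mol.

With 311 pairs of 235 reactions of this class counted, a gap moves by 0.3 kcal/mol in the median where a barrier moves by 0.5 kcal/mol (sizes alone), and by 0.8 kcal/mol or less in eight pairs of ten; where the gap is called in the gas phase, in 175 pairs, the order holds in the conductor-like model of acetonitrile in 149, turns in none and is too close to call in 26; this pair is one of those counted.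

If a further pair of this class is in question, the gap in the gas phase stands for the gap in the conductor-like model of acetonitrile, give or take 0.8 kcal/mol in eight cases of ten; the barriers themselves move somewhat further: 0.5 kcal/mol in the median against 0.3 kcal/mol, less than twice as far; how true the continuum model is lies outside these numbers.

For this pair the gap's move is 1.0 kcal/mol: beyond the 0.8 kcal/mol of eight in ten; the order of the two holds, with the isobutyl member the lower in the gas phase as in the conductor-like model of acetonitrile.

How often such an estimate holds was counted on some computed cases of the class; for further cases it may hold less often.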